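Two bonds have to form in `CC(=O)[C:2](C)=[N+:5]=[N-:4].CC[CH:6]=[S:7]>>CC[C@H:6]1[N:4]=[N:5][C@:2](C)(C(C)=O)[S:7]1`: C2-S7 and N4-C6. C2-N5 drops to a single bond. S7-C6 drops to a single bond. I walk round the new ring and count five atoms: C2, S7, C6, N4, N5. C2 keeps its methyl group and its acetyl group. C6 keeps its ethyl group. Each new bond joins one atom of the diazo compound to one atom of the thiocarbonyl partner.

The step drawn here, read from left to right, is a 1,3-dipolar cycloaddition of a diazo compound to a thiocarbonyl group.

The transition state has the reacting atoms in a ring of five, and the acetyl carbonyl group is s-cis to the reacting C2-N5 bond. I commit to that one saddle point and keep it through everything that comes. Now my questions. How high is it? When somebody quotes the barrier of this step, which number do they mean? What happens to that number as I change the kind of energy? Where does the step end?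

Unless something else is named, barriers are counted from the separated molecules and given in electronic energy, in the gas phase, at ωB97M-V/def2-TZVP//B3LYP-D3(BJ)/def2-SVP.

I start from the bare electronic energy, where the calculation places the saddle point at a 6.4 kcal/mol barrier at ωB97M-V/def2-TZVP//B3LYP-D3(BJ)/def2-SVP in the gas phase, in electronic energy, above the separated molecules.

Zero-point energy comes in next. With it, I write down a 7.6 kcal/mol barrier at ωB97M-V/def2-TZVP//B3LYP-D3(BJ)/def2-SVP in the gas phase, in electronic energy with zero-point energy, above the separated molecules. At B3LYP-D3(BJ)/def2-SVP in the gas phase, electronic energy with zero-point energy in place of electronic energy raises the barrier, counted from the separated molecules, by 1.2 kcal/mol.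

I move on to enthalpy. For this kind of energy I note a 6.9 kcal/mol barrier at ωB97M-V/def2-TZVP//B3LYP-D3(BJ)/def2-SVP in the gas phase, in enthalpy, above the separated molecules. At B3LYP-D3(BJ)/def2-SVP in the gas phase, enthalpy in place of electronic energy moves the barrier, counted from the separated molecules, by 0.5 kcal/mol: the two values count as about the same.

Free energy is the next stop. The free energy of activation is the Gibbs energy of the saddle point minus that of its reactants, the quantity that a rate expression carries in its exponent. The harmonic treatment yields a 21.2 kcal/mol barrier at ωB97M-V/def2-TZVP//B3LYP-D3(BJ)/def2-SVP in the gas phase, in free energy (harmonic, 1 atm), above the separated molecules. At B3LYP-D3(BJ)/def2-SVP in the gas phase, free energy (harmonic, 1 atm) in place of electronic energy raises the barrier, counted from the separated molecules, by 14.8 kcal/mol.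

I turn to the low modes. Treating them after Grimme, I arrive at a 21.4 kcal/mol barrier at ωB97M-V/def2-TZVP//B3LYP-D3(BJ)/def2-SVP in the gas phase, in free energy (low modes after Grimme, 1 atm), above the separated molecules. At B3LYP-D3(BJ)/def2-SVP in the gas phase, free energy (low modes after Grimme, 1 atm) in place of electronic energy raises the barrier, counted from the separated molecules, by 15.0 kcal/mol.

One thing remains to change, the standard state. The harmonic treatment now yields a 19.3 kcal/mol barrier at ωB97M-V/def2-TZVP//B3LYP-D3(BJ)/def2-SVP in the gas phase, in free energy (harmonic, 1 M), above the separated molecules. The treatment after Grimme now yields a 19.5 kcal/mol barrier at ωB97M-V/def2-TZVP//B3LYP-D3(BJ)/def2-SVP in the gas phase, in free energy (low modes after Grimme, 1 M), above the separated molecules.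

That settles the saddle point, and I go on to the ring at the end of the path.

The calculation finds a reaction energy of -15.7 kcal/mol at B3LYP-D3(BJ)/def2-SVP in the gas phase, in electronic energy, between the minima at the two ends of the path.

The path ends with a reaction energy of -24.5 kcal/mol at ωB97M-V/def2-TZVP//B3LYP-D3(BJ)/def2-SVP in the gas phase, in electronic energy, between the minima at the two ends of the path.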